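Read as drawn, the tert-butoxy member is `[N-:3]=[N+:7]=[O:1].CC(C)(C)O[C:8]1=[CH:2]CCC1>>CC(C)(C)O[C@@:8]12CCC[C@@H:2]1[O:1][N:7]=[N:3]2`, and the acetoxymethyl member is `[N-:3]=[N+:7]=[O:1].CC(=O)OC[C:8]1=[CH:2]CCC1>>CC(=O)OC[C@:8]12CCC[C@H:2]1[O:1][N:7]=[N:3]2`. The partner `[N-:3]=[N+:7]=[O:1]` is the same in both, and each alkene carries its double bond inside a ring of five carbons. C2 bears one hydrogen and no other group in either alkene. The one change stands on C8, an atom that gains a bond: in the tert-butoxy member an oxygen is joined directly to C8, while in the acetoxymethyl member a methylene carbon stands between C8 and the ester oxygen. In both reactions two bonds form, O1-C2 and N3-C8, and C2-C8 and O1-N7 each drop to a single bond.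

The forecaster reasoned that the barrier would depend mainly on how well the alkene could donate into the partner. The acetoxymethyl group was thought to act as a weakly donating alkyl substituent. The forecaster argued that the oxygen lone pair of the tert-butoxy group would conjugate with the double bond and make a markedly better donor. The forecaster expected the tert-butoxy alkene to have the lower barrier and guessed a size for the gap.

Unless something else is named, barriers are counted from the separated molecules and given in electronic energy, in the gas phase, at ωB97M-V/def2-TZVP//B3LYP-D3(BJ)/def2-SVP. On the ranking of the two members, the blind forecast that the tert-butoxy member would have the lower barrier does not hold: the barrier in electronic energy above the separated molecules at ωB97M-V/def2-TZVP//B3LYP-D3(BJ)/def2-SVP in the gas phase for the tert-butoxy member, 30.3 kcal/mol, is higher than that for the acetoxymethyl member, 25.5 kcal/mol. The blind forecast of 2.5 kcal/mol for the gap by which the tert-butoxy member would lie below the other, both barriers taken in electronic energy above the separated molecules at ωB97M-V/def2-TZVP//B3LYP-D3(BJ)/def2-SVP in the gas phase, came out 7.3 kcal/mol too large. In the calculation, the barrier in electronic energy above the separated molecules at ωB97M-V/def2-TZVP//B3LYP-D3(BJ)/def2-SVP in the gas phase of the tert-butoxy member lies 4.8 kcal/mol above that of the acetoxymethyl member. For comparison, the barrier in electronic energy above the separated molecules at B3LYP-D3(BJ)/def2-SVP in the gas phase for the tert-butoxy member, 24.3 kcal/mol, is higher than that for the acetoxymethyl member, 19.6 kcal/mol.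

The saddle points can now be taken bond by bond, beginning at the atom that carries the varied group. By bond order is meant the Wiberg bond order in the IAO basis, at B3LYP-D3(BJ)/def2-SVP. The optimised structures show 2.05 Å for O1-C2 and 2.07 Å for N3-C8 at the transition state of the tert-butoxy member, beside 2.12 Å for O1-C2 and 2.06 Å for N3-C8 at the transition state of the acetoxymethyl member. The two members are about the same in the N3-C8 distance, the mean share of their change in bond order that the two forming bonds have made and the synchronicity, all at the transition state. At the other end of the forming ring, O1-C2 at the transition state of the tert-butoxy member, 2.05 Å, is shorter than that bond at the transition state of the acetoxymethyl member, 2.12 Å. As to the position on the path, the transition state is early in both members. Where the step ends, the reaction energy in electronic energy between the separate, relaxed molecules of the two sides at ωB97M-V/def2-TZVP//B3LYP-D3(BJ)/def2-SVP in the gas phase for the tert-butoxy member, -14.7 kcal/mol, is higher than that for the acetoxymethyl member, -16.5 kcal/mol.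

Does the O1-C2 distance at the transition state go along with the barrier here?

In this pair the lower barrier in electronic energy above the separated molecules at ωB97M-V/def2-TZVP//B3LYP-D3(BJ)/def2-SVP in the gas phase goes with the longer O1-C2 distance at the transition state.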